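Question: for the rearrangement `CO[C@@H:8]([O:1][CH:3]=[CH2:7])[CH:2]=[CH2:5]>>CO/[CH:8]=[CH:2]/[CH2:5][CH2:7][CH:3]=[O:1]`, how high is the barrier, and by how much does the number move when the same saddle point is evaluated at other levels of theory?

Answer. One bond has to be made and one has to be broken: C7-C5 forms, and O1-C8 breaks. The drawn structures show what goes with this. C3-O1 rises to a double bond and becomes the aldehyde carbonyl of `CO/[CH:8]=[CH:2]/[CH2:5][CH2:7][CH:3]=[O:1]`. C8-C2 rises to a double bond as well, and C8 keeps its methoxy group. C7-C3 drops to a single bond, and C2-C5 drops to a single bond. All six reacting atoms belong to the one molecule `[CH2:7]=[CH:3][O:1][C@@H:8]([CH:2]=[CH2:5])OC`, where O1 links C3 to C8. At the saddle point the reacting atoms form a ring of six atoms, in the boat shape.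

The saddle point and the minima on both sides were optimised at B3LYP-D3(BJ)/def2-SVP in the gas phase; every other level is a single point on those geometries. A convention is needed for the energies: unless something else is named, an energy here is an electronic energy at B3LYP-D3(BJ)/def2-SVP in the gas phase, and a barrier is counted from the reactant at its lowest located minimum.

How high is the climb at the level of the geometries? The calculation gives a barrier of 26.8 kcal/mol in electronic energy above the reactant at its lowest located minimum at B3LYP-D3(BJ)/def2-SVP in the gas phase. Where does the product lie? The same calculation gives a reaction energy of -16.9 kcal/mol in electronic energy between the separate, relaxed molecules of the two sides at B3LYP-D3(BJ)/def2-SVP in the gas phase.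

What does the same functional give once its dispersion term is left off? Here the calculation gives a barrier of 27.8 kcal/mol in electronic energy above the reactant at its lowest located minimum at B3LYP/def2-SVP//B3LYP-D3(BJ)/def2-SVP in the gas phase, and beside it stands a reaction energy of -17.5 kcal/mol in electronic energy between the separate, relaxed molecules of the two sides at B3LYP/def2-SVP//B3LYP-D3(BJ)/def2-SVP in the gas phase.

Next comes another functional in the same basis set. It gives a barrier of 34.6 kcal/mol in electronic energy above the reactant at its lowest located minimum at ωB97X-D/def2-SVP//B3LYP-D3(BJ)/def2-SVP in the gas phase. As for the shift, going from B3LYP-D3(BJ)/def2-SVP to ωB97X-D/def2-SVP//B3LYP-D3(BJ)/def2-SVP, in electronic energy in the gas phase, raises the barrier, counted from the reactant at its lowest located minimum, by 7.8 kcal/mol. For the two sides of the reaction it gives a reaction energy of -18.4 kcal/mol in electronic energy between the separate, relaxed molecules of the two sides at ωB97X-D/def2-SVP//B3LYP-D3(BJ)/def2-SVP in the gas phase.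

The remaining level changes both functional and basis set. For the two sides the calculation gives a reaction energy of -14.2 kcal/mol in electronic energy between the separate, relaxed molecules of the two sides at M06-2X/def2-TZVP//B3LYP-D3(BJ)/def2-SVP in the gas phase. For the climb it gives a barrier of 35.3 kcal/mol in electronic energy above the reactant at its lowest located minimum at M06-2X/def2-TZVP//B3LYP-D3(BJ)/def2-SVP in the gas phase. As for the shift, going from B3LYP-D3(BJ)/def2-SVP to M06-2X/def2-TZVP//B3LYP-D3(BJ)/def2-SVP, in electronic energy in the gas phase, raises the barrier, counted from the reactant at its lowest located minimum, by 8.5 kcal/mol.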